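How does the step `C[N:8](N)[C@@H:3](N)[C@H:2](C)[NH2:4]>>C[N:8](N)[C@H:2](C)[CH:3](N)[NH2:4]` run, bond by bond, from one end of its path to the other?

C3 carries N8 and a second amino group, and C2, next to it, carries a methyl group and N4. N8 itself bears a methyl group and an amino group. On the right of the arrow N8 sits on C2, and C3 bears N4 beside that second amino group. So C3-N8 and C2-N4 break, while C3-N4 and C2-N8 form: the two nitrogens trade carbons. C2, C3, N4 and N8 form a ring of four atoms at the transition state.

The forecaster pictured both carbons and both migrating nitrogens bonded to one another at the same time. It reasoned that such an exchange would be costly, with two single bonds half-broken at once. The lone pair of the amino group on C3 should ease that cost somewhat. The forecaster expected that lone pair to stabilise positive character at C3 as C3-N8 stretched. It concluded that loosening C3-N8 would be the cheapest opening motion. N8 should then begin to bridge toward C2 with C2-N4 still little disturbed. The methyl group on C2 was thought to offer only mild stabilisation, so C2-N4 and C3-N4 should lag behind C3-N8. The forecaster assumed that the later motions would run on continuously from the first, with a single energy maximum and no resting species on the way. It judged that the bridging geometry would be symmetric enough for a central transition state.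

What follows is electronic energy at B3LYP-D3(BJ)/def2-SVP in the gas phase wherever nothing else is named, with each barrier counted from the minimum at the reactant end of the path. The bond orders are of Wiberg's kind, in the IAO basis.

Where does the transition state lie? The transition state lies at 60% of the stretch of the path in which the bonds change. Look at C3 and N4 there: at 60% of the stretch of the path in which the bonds change the electronic energy at B3LYP-D3(BJ)/def2-SVP in the gas phase is 89.3 kcal/mol above the minimum at the reactant end of the path, with C3-N4 at 1.68 Å (bond order 0.64), C2-N8 at 2.47 Å (0.14), C3-N8 at 2.59 Å (0.04), C2-N4 at 1.64 Å (0.70). The guess that N8 would begin to bridge toward C2 with C2-N4 still little disturbed does not hold: it is N4 that bridges here, with C2-N4 already weakened and C2-N8 barely formed. The blind forecast that the transition state would be central holds: the four forming and breaking bonds have made 51% of their change in bond order at the transition state, on average: by that measure (under 40% early, over 60% late) it is central; where it lies on the way, in per cent of the stretch, is another measure.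

How high is the barrier? The saddle point carries a 91.9 kcal/mol barrier in electronic energy above the minimum at the reactant end of the path at ωB97M-V/def2-TZVP//B3LYP-D3(BJ)/def2-SVP in the gas phase. It also carries an 89.3 kcal/mol barrier in electronic energy above the minimum at the reactant end of the path at B3LYP-D3(BJ)/def2-SVP in the gas phase. The blind forecast of 48.0 kcal/mol for the barrier in electronic energy above the minimum at the reactant end of the path at B3LYP-D3(BJ)/def2-SVP in the gas phase lies 41.3 kcal/mol under the calculated value.

Do the bonds change together or one after the other? The blind forecast that C3-N8 would change before C3-N4 along the path holds: along the path C3-N4 lags behind C3-N8. C3-N8 is half changed at 24% of the stretch of the path in which the bonds change, and C3-N4 is half changed at 54% of that stretch. As for the shape of the path, the blind forecast that the path would run in one stage holds: the path runs in one stage.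

Then C2 and N8 are the atoms to watch, and at 97% of the stretch of the path in which the bonds change the electronic energy at B3LYP-D3(BJ)/def2-SVP in the gas phase is 32.4 kcal/mol above the minimum at the reactant end of the path, with C3-N4 at 1.48 Å (bond order 0.96), C2-N8 at 1.84 Å (0.82), C3-N8 at 2.62 Å (0.01), C2-N4 at 2.25 Å (0.05). At 97% of that stretch the path is not yet at its end: the energy there lies 32.8 kcal/mol above the minimum at the product end of the path. The calculation gives a reaction energy of -0.4 kcal/mol in electronic energy between the minima at the two ends of the path at B3LYP-D3(BJ)/def2-SVP in the gas phase.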